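On seeing `C=C(C)CCC`, the forecaster thought of a ring of six reacting atoms through which a hydrogen could travel from one end of the chain to the other. The labelled structure `C[C:3](=[CH2:7])[CH2:9][CH2:2][CH3:8]` shows what must happen. H8 sits on the terminal carbon C8. C7 is the methylene end of the double bond to C3. C7-H8 forms, C8-H8 breaks and C2-C9 breaks. C2-C8 rises to a double bond, C3-C9 rises to a double bond, and C7-C3 drops to a single bond. The products are `C=C(C)C` and `C=C`.

The forecaster reasoned that the two bonds to be broken would be strong and unactivated, a mistake in the case of C2-C9, which is allylic and so weakened. It reasoned that the migrating hydrogen would get no help from any heteroatom. The methyl group on C3 was expected to do little for the barrier. The forecaster judged that trading a carbon-carbon single bond for a pi bond should cost energy overall. From that cost the forecaster inferred that the transition state would lie toward the product side. A stretched C2-C9 and a partly made C7-H8 were therefore expected at the saddle point. For the height of the barrier the forecaster assumed a value that should reflect both the demands of the six-membered arrangement and the energy cost of the step as a whole.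

The geometry comes before any energy. In the reactant minimum the calculation gives a C8-H8 distance of 1.10 Å at the reactant end of the path and a C2-C9 distance of 1.54 Å. At the saddle point it gives C7-H8 at 1.33 Å and C8-H8 at 1.47 Å and C2-C9 at 2.10 Å at the transition state. The hydrogen lies between its two carbons, and C8-H8 at the transition state, 1.47 Å, is longer than C7-H8, 1.33 Å. The vibrational analysis gives a single imaginary frequency of 1134i cm-1. The make-up of that mode is the next question. Within it, C8-H8 makes up 53% of the stretching of the three forming and breaking bonds in the imaginary mode, and C7-H8 makes up 45% of the stretching of the three forming and breaking bonds in the imaginary mode. The carbon skeleton has its own entry: C2-C9 makes up 2% of the stretching of the three forming and breaking bonds in the imaginary mode.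

How far each bond has travelled is a matter of bond orders, and a convention is needed: by bond order is meant the Wiberg bond order in the IAO basis, by charge the IAO charge, at B3LYP-D3(BJ)/def2-SVP. For the three bonds that are made or broken, the calculation gives a bond order of 0.53 for C7-H8 at the transition state, a bond order of 0.40 for C8-H8 and a bond order of 0.48 for C2-C9. The three bonds that only change their order complete the ring, with a bond order of 1.44 for C2-C8, a bond order of 1.45 for C3-C9 and a bond order of 1.32 for C7-C3. Expressed as progress, C7-H8 has made 56% of its change in bond order, and C8-H8 has made 59% of its change in bond order. For the two bonds to the hydrogen, C8-H8 and C7-H8 are about equally far along at the transition state. For the skeletal bond, C2-C9 has made 52% of its change in bond order at the transition state. As an average, the three forming and breaking bonds have made 56% of their change in bond order on average. The calculation also gives a synchronicity of 0.97 at the transition state, and along the path the bonds change in one stage. The charges say whether the hydrogen travels with any build-up of polarity. The calculation gives a charge of 0.13 e on H8 at the reactant end of the path and a charge of 0.14 e on H8 at the transition state. The receiving carbon carries a charge of -0.32 e on C7 at the reactant end of the path and a charge of -0.35 e on C7 at the transition state.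

With the geometry settled, the question of height remains. On the convention: energies are given in electronic energy at ωB97M-V/def2-TZVP//B3LYP-D3(BJ)/def2-SVP in the gas phase, unless something else is named, and a barrier is counted from the minimum at the reactant end of the path. The calculation gives a barrier of 61.1 kcal/mol in electronic energy above the minimum at the reactant end of the path at ωB97M-V/def2-TZVP//B3LYP-D3(BJ)/def2-SVP in the gas phase. For the step from end to end it gives a reaction energy of 24.4 kcal/mol in electronic energy between the minima at the two ends of the path at ωB97M-V/def2-TZVP//B3LYP-D3(BJ)/def2-SVP in the gas phase.

The verdicts can now be taken item by item. On the new bond to hydrogen: the blind forecast of 1.42 Å for C7-H8 at the transition state came out 0.09 Å too long, which counts as a hit. On the carbon-carbon bond of the chain: the forecast of 2.15 Å for C2-C9 came out 0.05 Å too long, which counts as a hit. On the place of the saddle point along the path: the blind forecast that the transition state would be late does not hold: this is a central transition state. On the barrier: the blind forecast of 56.0 kcal/mol for the barrier in electronic energy above the minimum at the reactant end of the path at ωB97M-V/def2-TZVP//B3LYP-D3(BJ)/def2-SVP in the gas phase came out 5.1 kcal/mol too low.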